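The trifluoromethoxy member: `COC(=O)[N-:7][N+:9](C)=[CH2:4].FC(F)(F)OC[C:1]#[CH:2]>>COC(=O)[N:7]1[N:9](C)[CH2:4][CH:2]=[C:1]1COC(F)(F)F`

The 3-furyl member: `COC(=O)[N-:7][N+:9](C)=[CH2:4].c1cc(C[C:1]#[CH:2])co1>>COC(=O)[N:7]1[N:9](C)[CH2:4][CH:2]=[C:1]1Cc1ccoc1`

The pair shown is made of two reactions of a single class: each time, from left to right as drawn, a 1,3-dipolar cycloaddition of an azomethine imine to an alkyne.

One change separates the two drawings: the group on the methylene carbon attached to C1 of the alkyne is a trifluoromethoxy group in the trifluoromethoxy member and a 3-furyl group in the 3-furyl member. The left-hand side of each member has two molecules. One is the azomethine imine, shared by both: N7 carries the negative formal charge and the methoxycarbonyl group, N9 carries the positive formal charge and a methyl group, and N9 is double-bonded to the methylene carbon C4. The other is the terminal alkyne, with C2 as the end bearing hydrogen and C1 as the substituted end. The right-hand side of each member is a single molecule, and it holds a five-membered ring. The ring reads N7, N9, C4, C2, C1. Two bonds are new there: C4-C2 and N7-C1. No pair of atoms loses its bond. C4-N9 drops to a single bond, C2-C1 is triple on the left and double on the right, and both formal charges are gone. Note for later on the changed group: it sits on no atom whose bonds change. On the left-hand side, the methylene carbon stands between it and C1 of the triple bond; on the right-hand side, that carbon stands between it and C1, now a ring carbon bonded to N7. The trifluoromethoxy group is attached through its oxygen, the 3-furyl group through a carbon of its ring.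

For both members the reaction energy is taken between the separate, relaxed molecules of the two sides, right-hand side less left-hand side; which member has the lower, that is the more negative, reaction energy is said only for differences above 1.0 kcal/mol; what is compared throughout is the electronic reaction energy in the gas phase; reactants and products keep the structures optimised at B3LYP-D3(BJ)/def2-SVP, at whichever level their energy is computed.

At M06-2X/def2-TZVP, -67.1 kcal/mol is computed as the reaction energy of the trifluoromethoxy member, -65.9 kcal/mol as that of the 3-furyl member: the trifluoromethoxy member is lower in reaction energy by 1.2 kcal/mol.

The trifluoromethoxy member has a reaction energy of -70.5 kcal/mol at ωB97M-V/def2-TZVP, the 3-furyl member one of -70.0 kcal/mol; with a difference of 0.5 kcal/mol no lower member is named.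

The difference, the 3-furyl member's reaction energy less the trifluoromethoxy member's, is what a formal exchange would cost or give: the 3-furyl member's reaction forwards together with the trifluoromethoxy member's backwards.

The shifts from M06-2X/def2-TZVP to ωB97M-V/def2-TZVP are -3.4 kcal/mol (the trifluoromethoxy member) and -4.1 kcal/mol (the 3-furyl member); that takes the difference from +1.2 kcal/mol to +0.5 kcal/mol: a change of 0.7 kcal/mol.

Within the class (263 counted pairs from 257 reactions), 0.3 kcal/mol is the median size of a difference's change, 3.2 kcal/mol that of a reaction energy's shift; in eight pairs out of ten the change is 0.6 kcal/mol or less; 212 pairs can be ranked at M06-2X/def2-TZVP, and at ωB97M-V/def2-TZVP the ranking is unchanged in 202, reversed in none and lost, as too close, in 10; the pairs counted for the class include this pair.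

In the case of one more pair from this class, no correction is applied: the difference at M06-2X/def2-TZVP is taken over at ωB97M-V/def2-TZVP, and eight times out of ten that misses by 0.6 kcal/mol or less; the lower member stays the lower in 202 of 212 pairs that can be ranked; single reaction energies are shifted at least twice as much, 3.2 kcal/mol against 0.3 kcal/mol in the median; whether either level is right in itself, these counts do not say.

In this pair the difference changes by 0.7 kcal/mol, outside the rule's 0.6 kcal/mol; the trifluoromethoxy member lies lower at M06-2X/def2-TZVP, while at ωB97M-V/def2-TZVP no lower member can be named.

How often such an estimate holds was counted on some computed cases of the class; for further cases it may hold less often.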